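`COC(OC)[C:1]1=[CH:2][CH2:8][C:5]1=O`

A dimethoxymethyl group sits on C1, the ring carbon that is double-bonded to C2. Next to C1 stands C5, which carries the carbonyl oxygen, while C8 is a methylene that links C2 back to C5. C2 bears one hydrogen and no other group. The drawn ring has four members, and the two methoxy groups lie outside it. The present case concerns a single step, drawn as `COC(OC)[C:1]1=[CH:2][CH2:8][C:5]1=O>>COC(OC)[C:1]([CH:2]=[CH2:8])=[C:5]=O`. The step drawn here, read from left to right, is an electrocyclic ring opening of a cyclobutenone to a vinylketene.

One bond breaks, C5-C8, and none forms as drawn. In the drawn product, C1-C2 drops to a single bond, C2-C8 rises to a double bond, and C5-C1 rises to a double bond. The dimethoxymethyl group stays on C1 throughout, and no bond within it changes as drawn.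

From these structures one would expect the dimethoxymethyl group to have a small effect on the barrier, since a saturated carbon should conjugate weakly with the developing ketene. The forecaster reasoned that C8 carries only hydrogens and gives the breaking bond no extra help. The forecaster argued that opening the ring should bring a gain and that the ketene should give part of it back. The forecaster judged that the transition state should lie roughly midway along the path. The forecaster assumed a single event with no intermediate, so the bonds should change in one stage.

What follows is electronic energy at B3LYP-D3(BJ)/def2-SVP in the gas phase wherever nothing else is named, with each barrier counted from the minimum at the reactant end of the path. The bond orders are of Wiberg's kind, in the IAO basis.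

The bond to watch on the way up is C5-C8: at 52% of the stretch of the path in which the bonds change the electronic energy at B3LYP-D3(BJ)/def2-SVP in the gas phase is 24.1 kcal/mol above the minimum at the reactant end of the path, with C5-C8 at 2.07 Å (bond order 0.49). The climb as a whole comes out as a barrier of 24.1 kcal/mol in electronic energy above the minimum at the reactant end of the path at B3LYP-D3(BJ)/def2-SVP in the gas phase, beside a barrier of 27.1 kcal/mol in electronic energy above the minimum at the reactant end of the path at ωB97M-V/def2-TZVP//B3LYP-D3(BJ)/def2-SVP in the gas phase. The blind forecast of 30.0 kcal/mol for the barrier in electronic energy above the minimum at the reactant end of the path at B3LYP-D3(BJ)/def2-SVP in the gas phase was 5.9 kcal/mol too high.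

Where does the transition state lie? The transition state comes at 54% of the stretch of the path in which the bonds change. The blind forecast that the transition state would be central holds: judged by how far the bond changes have come, the transition state is central.

Where does C5-C8 reach the midpoint of its change? C5-C8 reaches half of its change at 51% of the stretch of the path in which the bonds change. As to the shape, the blind forecast that the path would run in one stage holds: along the path the bonds change in one stage.

Then C5-C8 again: at 98% of the stretch of the path in which the bonds change the electronic energy at B3LYP-D3(BJ)/def2-SVP in the gas phase is 7.8 kcal/mol above the minimum at the reactant end of the path, with C5-C8 at 2.44 Å (bond order 0.11). The point at 98% of that stretch is not the path's end: its energy stands 14.8 kcal/mol above the minimum at the product end of the path. The step has a reaction energy in electronic energy between the minima at the two ends of the path at B3LYP-D3(BJ)/def2-SVP in the gas phase that comes to -7.0 kcal/mol.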